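Notes to self. Bonds to track in `CC(=O)[CH:7]=[N+:5]=[N-:2].C[C:6](C)=[S:9]>>CC(=O)[C@@H:7]1[N:5]=[N:2][C:6](C)(C)[S:9]1`: C7-S9 joins the diazo carbon to the sulfur, N2-C6 joins the end nitrogen to the thiocarbonyl carbon, and nothing is cut outright. As drawn, from left to right, this step is a 1,3-dipolar cycloaddition of a diazo compound to a thiocarbonyl group.

On the left, `CC(=O)[CH:7]=[N+:5]=[N-:2]` is diazoacetone, with the chain C7, N5, N2 as its reacting part. The middle atom N5 bears a positive formal charge and the end atom N2 a negative one. C7 carries one hydrogen and an acetyl group. The other molecule, `C[C:6](C)=[S:9]`, is thioacetone: C6 is double-bonded to S9 and carries two methyl groups. On the right, `CC(=O)[C@@H:7]1[N:5]=[N:2][C:6](C)(C)[S:9]1` is a neutral five-membered ring of two carbons, two nitrogens and one sulfur, running C7, N5, N2, C6, S9 and back to C7, with a double bond between N5 and N2. No formal charges remain there. C7-N5 drops to a single bond, and S9-C6 drops to a single bond. C7 ends up bonded to hydrogen, the acetyl group, N5 and S9, and the drawing gives this centre one definite configuration. C6 ends up bonded to S9, N2 and its two methyl groups.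

The comparison is of electronic energies in the gas phase; the geometries come from B3LYP-D3(BJ)/def2-SVP and stay the same at both levels; each reaction energy is taken between the separate, relaxed molecules of the two sides. This step's reaction energy reads -23.4 kcal/mol at M06-2X/def2-TZVP and -26.5 kcal/mol at ωB97M-V/def2-TZVP: the reaction energy shifts by -3.1 kcal/mol. Within the class, over 71 counted steps, the median shift is -3.3 kcal/mol, with eight of ten between -4.0 kcal/mol and -2.6 kcal/mol; this step, one of those counted, lies inside that span. For a further step of this class, the estimate of the reaction energy at ωB97M-V/def2-TZVP is the value at M06-2X/def2-TZVP less 3.3 kcal/mol, with a margin of 0.7 kcal/mol (how far the span above reaches from its median); the margin is on the shift between the two levels alone, not on how accurate either level is. For this step the rule yields -23.4 kcal/mol less 3.3 kcal/mol, that is -26.7 kcal/mol; at ωB97M-V/def2-TZVP the calculation gives -26.5 kcal/mol; 0.2 kcal/mol apart, inside the margin.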